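In `CO[C:9]1=[N:7][C@H:3](OC(F)(F)F)[CH2:4]1>>CO[C:9](/[N:7]=[CH:3]/OC(F)(F)F)=[CH2:4]`, C9 carries a methoxy group, C3 carries a trifluoromethoxy group and one hydrogen, and C4 is a methylene carbon with two hydrogens. The step drawn here, read from left to right, is a four-electron ring opening of a 1-azetine.

The reactant is a four-membered ring of three carbons and one nitrogen. Going round it, C9 is joined to N7, N7 to C3, C3 to C4, and C4 back to C9. The one double bond of the ring is C9-N7. C9 has no hydrogen: its three neighbours are N7, C4 and the methoxy oxygen. C3 has four different neighbours, namely N7, C4, the trifluoromethoxy oxygen and hydrogen, and it is the one stereocentre of the molecule. The trifluoromethoxy oxygen links C3 to a carbon with three fluorines. N7 bears no hydrogen and has C9 and C3 as its two neighbours.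

In this step C4-C3 breaks, and that is the one bond lost; no new bond forms between atoms that were apart. C4-C9 rises to a double bond, N7-C3 rises to a double bond, and C9-N7 drops to a single bond. The product is an open chain with two carbon-nitrogen and carbon-carbon double bonds joined through N7: C4 is now a terminal methylene on C9, which keeps its methoxy group, and C3 has lost its stereocentre and bears its hydrogen and trifluoromethoxy group on a carbon doubly bonded to N7.

Barriers from the reactant at its lowest located minimum, in electronic energy, in the gas phase, on geometries optimised at B3LYP-D3(BJ)/def2-SVP. The barrier of this step: 29.9 kcal/mol at B3LYP/def2-SVP; 29.2 kcal/mol at B3LYP-D3(BJ)/def2-SVP; the move, -0.7 kcal/mol. Its class, 328 steps computed alike, has a median of -0.3 kcal/mol for that change, with eight of ten from -1.3 kcal/mol to +0.3 kcal/mol: this step lies inside that span. A small median move, -0.3 kcal/mol: on a next step of this class computed alike allow for 1.0 kcal/mol around the barrier at B3LYP/def2-SVP with the median added: so near the sum came to the barrier at B3LYP-D3(BJ)/def2-SVP in eight of ten or more of these steps. This step's own sum, 29.6 kcal/mol, misses its barrier at B3LYP-D3(BJ)/def2-SVP by 0.4 kcal/mol: within the allowance.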